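At the reactant end of the path stand two molecules, each with its bonds as drawn. One is `[N-:2]=[N+:4]=[O:9]`, a chain of three atoms: N2 at one end, N4 in the middle and O9 at the other end. The other is `c1cc(C[C:3]#[CH:1])co1`, in which a triple bond joins C1 to C3. C1 carries a hydrogen, and C3 carries a methylene group that links the alkyne to a five-membered ring with one oxygen in it. That ring is drawn alike on both sides of the reaction.

As drawn, the whole step is `[N-:2]=[N+:4]=[O:9].c1cc(C[C:3]#[CH:1])co1>>c1cc(C[c:3]2[o:9][n:4][n:2][cH:1]2)co1`. As drawn, from left to right, this step is a 1,3-dipolar cycloaddition of nitrous oxide to an alkyne.

Two bonds form: O9-C3 and N2-C1. O9 is bound to N4, and N2 is bound to N4, on both sides of the arrow, so the chain of three atoms stays whole and its two ends meet the two alkyne carbons. In the product a five-membered ring runs from C3 through O9, N4, N2 and C1 and back to C3, with the methylene group on C3 and the hydrogen on C1. O9-N4, N4-N2 and C3-C1 are present on both sides, in the reactants as multiple bonds and in the product as bonds of the ring.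

To follow the path, two conventions are needed. Unless something else is named, barriers are counted from the complex of the two partners and given in electronic energy, in the gas phase, at B3LYP-D3(BJ)/def2-SVP. By bond order is meant the Wiberg bond order in the IAO basis.

The atoms to watch on the path are the two pairs that must join, O9 with C3 and N2 with C1. For these pairs, the calculation finds that the point at 2% of the stretch of the path in which the bonds change has an electronic energy at B3LYP-D3(BJ)/def2-SVP in the gas phase of 16.6 kcal/mol above the complex of the two partners, with 2.43 Å for O9-C3 (bond order 0.06), 2.37 Å for N2-C1 (0.08).

Where along that stretch does the transition state lie? The transition state lies at 32% of the stretch of the path in which the bonds change.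

How high does the path climb to reach it? The optimised structure has a barrier of 26.0 kcal/mol at B3LYP-D3(BJ)/def2-SVP in the gas phase, in electronic energy, above the complex of the two partners. Beside it stands a barrier of 30.4 kcal/mol at ωB97M-V/def2-TZVP//B3LYP-D3(BJ)/def2-SVP in the gas phase, in electronic energy, above the complex of the two partners.

Taken over the two forming bonds, how far has the change in bond order gone at the transition state? The two forming bonds have made 26% of their change in bond order at the transition state, on average: by that measure (under 40% early, over 60% late) it is early; where it lies on the way, in per cent of the stretch, is another measure.

The path has a single stage.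

Then, for O9-C3 and N2-C1, the point at 74% of the stretch of the path in which the bonds change has an electronic energy at B3LYP-D3(BJ)/def2-SVP in the gas phase of 5.9 kcal/mol below the complex of the two partners, with 1.75 Å for O9-C3 (bond order 0.78), 1.54 Å for N2-C1 (1.02).

The path goes on beyond the point at 74% of that stretch: the energy there is still 37.5 kcal/mol above the minimum at the product end of the path. The step comes with a -43.4 kcal/mol reaction energy at B3LYP-D3(BJ)/def2-SVP in the gas phase, in electronic energy, between the minima at the two ends of the path.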